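To the forecaster, the step was an internal hydrogen transfer. The reactant `C[CH:2](C)/[C:1](O)=[N:7]\[C-:3]=[NH2+]` carries a hydrogen, H2, on C2, the carbon that also bears two methyl groups. C2 is joined to C1, which holds the hydroxyl group; C1 is joined to N7, and N7 to C3, the carbon drawn with a negative formal charge next to a positively charged nitrogen. In the product `C[C:2](C)=[C:1](O)/[N:7]=[CH:3]/N` the hydrogen stands on C3 and no formal charges remain. As drawn, C2-H2 breaks and C3-H2 forms. C1-C2 rises to a double bond, C1-N7 drops to a single bond, C3-N7 rises to a double bond, and the bond from C3 to the terminal nitrogen drops to a single bond. The five atoms H2, C2, C1, N7 and C3 make up the ring through which the hydrogen has to pass.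

The forecaster reasoned that C3 should be a strong base with a large appetite for the migrating hydrogen. It reasoned that the uncharged, conjugated product should lie well below the charged reactant. The forecaster judged that the hydrogen on C2 should be somewhat acidic, and that the substituents on C1 and C2 would stabilise the new double bond. Against these helps the forecaster held that the ring of five atoms would force a bent path for the hydrogen, and that this cost should put the barrier above that of an unconstrained transfer to such a carbon. On the geometry, the forecaster thought that the driving force would pull the saddle point toward the reactant side, but that the ring would keep the two distances to hydrogen from differing greatly. Its guess was a central transition state, and it expected the breaking bond to be the shorter of the two.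

The geometry comes before the energies. At the start of the transfer the calculation gives a C2-H2 distance of 1.11 Å at the reactant end of the path, and when the transfer is over it gives a C3-H2 distance of 1.10 Å at the product end of the path. Between these two points the saddle point shows lengths of 1.46 Å for C3-H2 and 1.43 Å for C2-H2 at the transition state. How far each bond has changed there is a matter of bond orders; the charges are IAO charges and the bond orders are of Wiberg's kind, in the IAO basis, at B3LYP-D3(BJ)/def2-SVP. The calculation gives a C2-H2 bond order of 0.44 at the transition state and a C3-H2 bond order of 0.45. In terms of progress, C2-H2 has made 52% of its change in bond order, and C3-H2 has made 49% of its change in bond order. As for the sequence, along the path C2-H2 and C3-H2 change together, and the path has a single stage. The skeleton of the ring takes part as well: the calculation gives a C1-C2 bond order of 1.20 at the transition state, a C1-N7 bond order of 1.43 and a C3-N7 bond order of 1.41. The charge on the migrating atom is also of interest, given the forecaster's picture of a proton handed to a basic carbon. For the hydrogen the calculation gives a charge of 0.14 e on H2 at the reactant end of the path and then a charge of 0.13 e on H2 at the transition state. For the receiving carbon it gives a charge of -0.08 e on C3 at the reactant end of the path and a charge of 0.02 e on C3 at the transition state.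

The height of the saddle point remains. For the energies, barriers are counted from the minimum at the reactant end of the path; unless something else is named they are given in electronic energy, in the gas phase, at ωB97M-V/def2-TZVP//B3LYP-D3(BJ)/def2-SVP. The calculation gives a 22.2 kcal/mol barrier in electronic energy above the minimum at the reactant end of the path at ωB97M-V/def2-TZVP//B3LYP-D3(BJ)/def2-SVP in the gas phase. With another functional on the same geometry it gives a 22.6 kcal/mol barrier in electronic energy above the minimum at the reactant end of the path at M06-2X/def2-TZVP//B3LYP-D3(BJ)/def2-SVP in the gas phase. For the step as a whole it gives a reaction energy of -19.6 kcal/mol in electronic energy between the minima at the two ends of the path at ωB97M-V/def2-TZVP//B3LYP-D3(BJ)/def2-SVP in the gas phase.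

The guesses can now be taken one at a time. On the height of the saddle point, the blind forecast of 28.0 kcal/mol for the barrier in electronic energy above the minimum at the reactant end of the path at ωB97M-V/def2-TZVP//B3LYP-D3(BJ)/def2-SVP in the gas phase came out 5.8 kcal/mol too high. On the forming bond, the blind forecast of 1.42 Å for C3-H2 at the transition state came out 0.04 Å too short, which counts as a hit. On the breaking bond, the forecast of 1.33 Å for C2-H2 came out 0.10 Å too short, which counts as a hit. On the place of the saddle point along the path, the blind forecast that the transition state would be central holds: the transition state is central.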